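Start with the groups on the reacting atoms in `C[C:4]#[N+:9][CH2-:3].C[CH:1]=[O:6]>>C[C:4]1=[N:9][CH2:3][O:6][C@H:1]1C`. C4 carries a methyl group, C1 carries a methyl group and one hydrogen, and C3 is a methylene end with a formal negative charge. N9 carries the formal positive charge and sits between C3 and C4, while O6 is bonded to C1 alone. Partner A is `[CH2-:3][N+:9]#[C:4]C`, which bears C3, C4 and N9, and partner B is `C[CH:1]=[O:6]`, which bears C1 and O6. The step drawn here, read from left to right, is a 1,3-dipolar cycloaddition of a nitrile ylide to a carbonyl group.

What has to change? C4-C1 forms, C3-O6 forms, C4-N9 drops to a double bond, and C1-O6 drops to a single bond. The product is a five-membered ring. That leaves you with some open questions. How far apart are the new partners in the bonds at the transition state? Which of the two new bonds has come further? Which partner gives up electrons? And what does the step cost?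

Take the geometry. The optimised saddle point has lengths of 2.11 Å for C4-C1 and 2.48 Å for C3-O6 at the transition state. Compare the finished ring, with a C4-C1 distance of 1.52 Å at the product end of the path and a C3-O6 distance of 1.42 Å.

How far has each bond come? By bond order is meant the Wiberg bond order in the IAO basis, by charge the IAO charge, at B3LYP-D3(BJ)/def2-SVP. C4-C1 has covered 37% of the way to its product bond order at the transition state, and C3-O6 has covered 16% of the way to its product bond order. At the transition state, C4-C1 is further along than C3-O6. Where does that leave the saddle point between the two ends? The transition state is early, and the path has a single stage.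

Now the electrons: which way do they go? Partner A has given up 0.28 e of charge at the transition state, and partner B has taken up 0.28 e of charge at the transition state.

How high is the climb? The level is ωB97M-V/def2-TZVP//B3LYP-D3(BJ)/def2-SVP in the gas phase and the energies are given in enthalpy, unless something else is named; a barrier is counted from the separated molecules. The calculation finds a barrier in enthalpy above the separated molecules at ωB97M-V/def2-TZVP//B3LYP-D3(BJ)/def2-SVP in the gas phase that comes to 1.9 kcal/mol. From the other starting point, you read a barrier in enthalpy above the complex of the two partners at ωB97M-V/def2-TZVP//B3LYP-D3(BJ)/def2-SVP in the gas phase that comes to 5.7 kcal/mol.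

What does it cost to bend each partner into shape? The electronic distortion energy of partner B at B3LYP-D3(BJ)/def2-SVP in the gas phase, 7.4 kcal/mol, is smaller than that of partner A, 9.4 kcal/mol. Opposite those two costs stands an electronic interaction energy of -17.6 kcal/mol between the two distorted partners at the transition state at B3LYP-D3(BJ)/def2-SVP in the gas phase.

And where does the step end? The ring closes with a reaction energy of -58.5 kcal/mol in enthalpy between the separate, relaxed molecules of the two sides at ωB97M-V/def2-TZVP//B3LYP-D3(BJ)/def2-SVP in the gas phase.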